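`O=[c:8]1[o:5][n:9][c:1](-[c:2]2ccccc2F)[o:6]1>>O=[C:8]=[O:5].Fc1cccc[c:2]1[N:9]=[C:1]=[O:6]`

`O=[c:8]1[o:5][n:9][c:1](-[c:2]2ccccn2)[o:6]1>>O=[C:8]=[O:5].c1cc[c:2]([N:9]=[C:1]=[O:6])nc1`

Read from left to right, both reactions drawn here are of one class: each is a loss of carbon dioxide from a dioxazolone to an isocyanate (the Lossen type).

Same in both the 2-fluorophenyl member and the 2-pyridyl member: a five-membered dioxazolone ring of two carbons, two oxygens and one nitrogen. Going round it by labels, C8 carries the carbonyl oxygen outside the ring and is bonded to O5 and O6, O5 is bonded to N9, N9 to C1, and C1 to O6. C1 also holds a six-membered ring through C2. The drawn bond changes are the same for both members: C2-N9 forms, while C2-C1, N9-O5 and C8-O6 break. C1-O6 rises to a double bond, and so does O5-C8. The one thing changed is the group on C1. C2, its attachment atom, is itself a reacting atom in both members. The 2-fluorophenyl member has a benzene ring with fluorine on the ring carbon next to C2. The 2-pyridyl member has a ring nitrogen at that place, bonded directly to C2. That swap sits next to C2, off the atoms that gain or lose a bond. Products: carbon dioxide, built from C8, O5 and the carbonyl oxygen, and an isocyanate in which N9 stands on C2 and the chain runs on through C1 to O6.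

Both members' barriers are counted from the reactant at its lowest located minimum; the numbers compared are barriers at B3LYP-D3(BJ)/def2-SVP in the gas phase; each structure is optimised at B3LYP-D3(BJ)/def2-SVP, and the harmonic frequencies are computed on it at the same level; a gap is called only where it is larger than 1.0 kcal/mol; zero-point-corrected means that the zero-point energy of the harmonic vibrations is added to the electronic energy.

For the 2-fluorophenyl member the barrier in electronic energy is 40.4 kcal/mol, for the 2-pyridyl member it is 41.5 kcal/mol: the 2-fluorophenyl member has the lower barrier, by 1.1 kcal/mol.

In the zero-point-corrected energy the barrier is 37.3 kcal/mol for the 2-fluorophenyl member and 38.2 kcal/mol for the 2-pyridyl member; with 0.9 kcal/mol between the two, the barriers are too close to call.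

From electronic energy to the zero-point-corrected energy the 2-fluorophenyl member's barrier moves by -3.1 kcal/mol and the 2-pyridyl member's by -3.3 kcal/mol; the gap between the two, counted as the 2-pyridyl member's barrier less the 2-fluorophenyl member's, changes from +1.1 kcal/mol to +0.9 kcal/mol, by 0.2 kcal/mol.

Taking the counted pairs of the class together, 269 pairs of 190 reactions, a barrier's move has a median size of 3.2 kcal/mol, a gap's move one of 0.1 kcal/mol, and eight of ten gaps move by no more than 0.1 kcal/mol; where the gap is called in electronic energy, in 63 pairs, the order holds in the zero-point-corrected energy in 55, turns in none and is too close to call in 8; this pair is one of those counted.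

For a further pair of this class, the estimate of the gap in the zero-point-corrected energy is the gap in electronic energy, to within 0.1 kcal/mol in eight cases of ten; against a gap's 0.1 kcal/mol, a barrier's own median move is 3.2 kcal/mol: twice as much or more; none of these numbers says how accurate the harmonic treatment is.

The gap of this pair moves by 0.2 kcal/mol, which lies beyond the 0.1 kcal/mol that covers eight cases of ten; the pair's order, called in electronic energy, comes too close to call in the zero-point-corrected energy.

How often such an estimate holds was counted on some computed cases of the class; for further cases it may hold less often.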